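Student: When somebody quotes the barrier of this epoxidation, which number do they mean?

Tutor: Start with the bonds. In `Fc1ccccc1[CH:6]=[CH2:4].C[C:9](=[O:3])[O:1][OH:5]>>Fc1ccccc1[C@H:6]1[CH2:4][O:5]1.C[C:9]([OH:3])=[O:1]` the alkene `[CH2:4]=[CH:6]c1ccccc1F` meets the peracid `C[C:9](=[O:3])[O:1][OH:5]`. C4-O5 forms and C6-O5 forms, and these close the three-membered ring of `Fc1ccccc1[C@H:6]1[CH2:4][O:5]1`. O5-O1 breaks and O5-H5 breaks, while H5-O3 forms, which leaves `CC(=O)O`. C4-C6 and C9-O3 drop to single bonds, and C9-O1 rises to a double bond. O5 is the atom that is handed over, and H5 moves from one oxygen of the peracid to the other.

All of this belongs to one saddle point. How high does it lie, and above what? Two molecules come in, and they can be taken apart from each other or already joined in a complex. How far do these two zeros lie apart? And what does the same geometry give when the energy is evaluated by other methods or in a solvent model?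

A convention comes before any number: unless something else is named, an energy here is an electronic energy at ωB97M-V/def2-TZVP on geometries from B3LYP-D3(BJ)/def2-SVP in the gas phase, and a barrier is counted from the separated molecules. Under that convention the calculation gives a 24.9 kcal/mol barrier in electronic energy above the separated molecules at ωB97M-V/def2-TZVP//B3LYP-D3(BJ)/def2-SVP in the gas phase.

Now the starting point of the count. With the same saddle point, the climb comes out as a 30.9 kcal/mol barrier in electronic energy above the complex of the two partners at ωB97M-V/def2-TZVP//B3LYP-D3(BJ)/def2-SVP in the gas phase. Both numbers are correct, and each answers its own question.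

Next, the method. With the saddle point and the minima on both sides kept as optimised at B3LYP-D3(BJ)/def2-SVP, the barrier in electronic energy above the separated molecules in the gas phase comes to 12.5 kcal/mol at B3LYP-D3(BJ)/def2-SVP, 13.3 kcal/mol at B3LYP-D3(BJ)/def2-TZVP, 25.7 kcal/mol at M06-2X/6-311+G(d,p), 21.2 kcal/mol at ωB97X-D/6-311+G(d,p) and 24.9 kcal/mol at ωB97M-V/def2-TZVP. Against the method of the geometry itself, going from B3LYP-D3(BJ)/def2-SVP to B3LYP-D3(BJ)/def2-TZVP//B3LYP-D3(BJ)/def2-SVP, in electronic energy in the gas phase, moves the barrier, counted from the separated molecules, by 0.9 kcal/mol, which counts as about the same. With another functional, going from B3LYP-D3(BJ)/def2-SVP to M06-2X/6-311+G(d,p)//B3LYP-D3(BJ)/def2-SVP, in electronic energy in the gas phase, raises the barrier, counted from the separated molecules, by 13.3 kcal/mol. For the remaining one, going from B3LYP-D3(BJ)/def2-SVP to ωB97X-D/6-311+G(d,p)//B3LYP-D3(BJ)/def2-SVP, in electronic energy in the gas phase, raises the barrier, counted from the separated molecules, by 8.8 kcal/mol.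

The medium is what remains. For the polar solvent, going from the gas phase to a conductor-like polarizable continuum model of acetonitrile at B3LYP-D3(BJ)/def2-SVP, in electronic energy, lowers the barrier, counted from the separated molecules, by 1.5 kcal/mol. In the other description of that solvent, going from the gas phase to the SMD (solvation model based on density) continuum model of acetonitrile at B3LYP-D3(BJ)/def2-SVP, in electronic energy, moves the barrier, counted from the separated molecules, by 0.6 kcal/mol, which counts as about the same. As for the aromatic solvent, going from the gas phase to a conductor-like polarizable continuum model of toluene at B3LYP-D3(BJ)/def2-SVP, in electronic energy, moves the barrier, counted from the separated molecules, by 0.7 kcal/mol, which counts as about the same, and going from the gas phase to the SMD (solvation model based on density) continuum model of toluene at B3LYP-D3(BJ)/def2-SVP, in electronic energy, moves the barrier, counted from the separated molecules, by 0.2 kcal/mol, which counts as about the same.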